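`[CH3:8][OH:5].c1cc(C[CH:7]=[O:6])ccn1>>[CH2:8]=[O:5].c1cc(C[CH2:7][OH:6])ccn1`

`[CH3:8][OH:5].CC(C)OC[CH:7]=[O:6]>>[CH2:8]=[O:5].CC(C)OC[CH2:7][OH:6]`

Taken from left to right as drawn, the one reaction is an uncatalysed transfer of two hydrogens from an alcohol to a carbonyl group and so is the other.

One swap separates the two drawings: the 4-pyridyl member has a pyridine ring where the isopropoxy member has an isopropoxy group. Note to self, the atom labels are the same in both, and each bond change applies to both members at once. On the left-hand side of each stand methanol, with H8 on C8 and H5 on O5, and an aldehyde with carbonyl carbon C7 and carbonyl oxygen O6. On the right-hand side of each stand formaldehyde, made up of C8 and O5, and a primary alcohol with C7 as its carbinol carbon and O6 as its hydroxyl oxygen. Two bonds form, H8-C7 and H5-O6. Two bonds break, H8-C8 and O5-H5. C8-O5 rises to a double bond, and C7-O6 drops to a single bond. Methanol and formaldehyde carry no changed group; it belongs to the aldehyde on the left and to the alcohol on the right. On both sides it is bonded to the methylene carbon attached to C7, and to no reacting atom. In the 4-pyridyl member, the ring carbon opposite the ring nitrogen makes that bond. In the isopropoxy member, the ether oxygen makes it.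

Neither the kind of energy nor the level changes: each number is an electronic reaction energy at B3LYP-D3(BJ)/def2-SVP; right-hand side less left-hand side, taken between the separate, relaxed molecules of the two sides: that is either member's reaction energy; lower means more negative or less positive, and a lower member is named only where the two differ by more than 1.0 kcal/mol; the structures of reactants and products were optimised once, in the gas phase, and both media use them. Taken in the gas phase, the reaction energy is 2.2 kcal/mol in the 4-pyridyl member's case and 0.4 kcal/mol in the isopropoxy member's, so that the isopropoxy member lies 1.8 kcal/mol lower. The 4-pyridyl member has a reaction energy of 2.8 kcal/mol in a conductor-like polarizable continuum model of toluene, the isopropoxy member one of 1.2 kcal/mol; the difference comes to 1.6 kcal/mol, and the lower value belongs to the isopropoxy member. The difference, the isopropoxy member's reaction energy less the 4-pyridyl member's, is itself a reaction energy: that of a formal exchange, the isopropoxy member's reaction run forwards and the 4-pyridyl member's run backwards. From the gas phase to the conductor-like model of toluene, +0.6 kcal/mol is the shift of the 4-pyridyl member's reaction energy and +0.8 kcal/mol that of the isopropoxy member's; the difference between the two changes by 0.2 kcal/mol, from -1.8 kcal/mol to -1.6 kcal/mol. Within the class (242 counted pairs from 215 reactions), this change of medium shifts a reaction energy by 0.5 kcal/mol and the difference within a pair by 0.3 kcal/mol, median sizes; in eight pairs out of ten the difference changes by at most 0.6 kcal/mol; for the 153 pairs that can be ranked in the gas phase, the ranking in the conductor-like model of toluene is the same in 146, reversed in none and too close to call in 7; this pair is part of that count. If a further pair from the class is to be judged, the difference in the gas phase is kept as the estimate in the conductor-like model of toluene, with 0.6 kcal/mol either way covering eight cases out of ten; the lower member stays the lower in 146 of 153 pairs that can be ranked; one reaction energy alone shifts by 0.5 kcal/mol in the median, more than the 0.3 kcal/mol of a difference but short of double; the 0.6 kcal/mol reflects how the differences scatter, not how accurate the continuum model is. The rule, applied to this pair, misses by 0.2 kcal/mol, within the 0.6 kcal/mol allowed; the ranking is the same both times: the isopropoxy member lies lower in the gas phase and in the conductor-like model of toluene.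

How often such an estimate holds was counted on some computed cases of the class; for further cases it may hold less often.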